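Let us stand at the board with only what the forecaster has: the two structures, the bonds that change, the level, the medium and what is asked. It sees none of the calculation's numbers. On the board stands the step `C[c:8]1c(=O)o[cH:2][cH:9][cH:4]1.CS[C:6]#[CH:5]>>CS[C:6]1=[CH:5][C@@H:2]2OC(=O)[C@@:8]1(C)[CH:4]=[CH:9]2`. As drawn, from left to right, this step is a Diels-Alder reaction of a 2-pyrone with an alkyne. Partner A is `C[c:8]1[cH:4][cH:9][cH:2]oc1=O`, which bears C2, C4, C8 and C9, and partner B is `[CH:5]#[C:6]SC`, which bears C5 and C6.

Partner A is a six-membered ring that holds one oxygen and a carbonyl carbon. C8 bears the methyl group and sits next to the carbonyl carbon, while C2 sits next to the ring oxygen. In partner B, C6 carries the methylthio group and C5 carries the hydrogen. Two bonds form, C8-C6 and C2-C5. The drawn product has a double bond between C5 and C6, and the ester group links C2 and C8 through the ring oxygen and the carbonyl carbon.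

The forecaster reasoned that lone-pair density from the sulfur would pile up on C5. It thought C2 would be the electrophilic end of the ring, with the methyl group making C8 the less electrophilic end. The forecaster concluded that C2 should pair with C5 and that this bond would be the shorter one. It expected C8-C6 to stay long at the transition state. The forecaster reasoned that the linear triple bond would have to bend and that the ring would have to give up some stabilisation on the way to the barrier. It reasoned that the cost of organising two molecules would add to a free-energy barrier counted from the complex of the two partners. The forecaster expected C2-C5 to be well formed at the transition state and C8-C6 to be hardly begun. It concluded that the transition state should be central overall.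

Now the computed saddle point, and the new bond at C2. The optimised structure has a C2-C5 distance of 1.95 Å at the transition state. The forecast of 2.15 Å for C2-C5 came out 0.20 Å too long. Across the ring, the saddle point has a C8-C6 distance of 2.77 Å. The forecast of 2.65 Å for C8-C6 came out 0.12 Å too short, which counts as a hit. For scale, the finished bonds stand at a C8-C6 distance of 1.55 Å at the product end of the path and a C2-C5 distance of 1.52 Å.

To follow the electrons we need bond orders: the bond orders are of Wiberg's kind, in the IAO basis and the charges are IAO charges, at B3LYP-D3(BJ)/def2-SVP. At the saddle point the calculation shows a C2-C5 bond order of 0.49 at the transition state and a C8-C6 bond order of 0.16. In the ring we read a C4-C9 bond order of 1.44, a C8-C4 bond order of 1.43 and a C9-C2 bond order of 1.29. Between the alkyne carbons the saddle point has a C6-C5 bond order of 2.34. As for progress, C2-C5 has covered 49% of the way to its product bond order, and C8-C6 has covered 17% of the way to its product bond order. The two forming bonds have made 33% of their change in bond order on average. For the overall position of the saddle point on the path, the blind forecast that the transition state would be central does not hold: the transition state is early.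

Last comes the energy of getting there. Energies are given in free energy (harmonic, 1 M) at ωB97M-V/def2-TZVP//B3LYP-D3(BJ)/def2-SVP in the gas phase, unless something else is named, and a barrier is counted from the complex of the two partners. Over the whole step the calculation arrives at a -24.5 kcal/mol reaction energy in free energy (harmonic, 1 M) between the minima at the two ends of the path at ωB97M-V/def2-TZVP//B3LYP-D3(BJ)/def2-SVP in the gas phase. Breaking the climb into the cost of distortion and the return from interaction, the 19.9 kcal/mol of electronic energy to distort partner A, the 11.8 kcal/mol of electronic energy to distort partner B and the electronic interaction energy of -16.5 kcal/mol between them add up to the barrier of 15.2 kcal/mol in electronic energy above the separated molecules at B3LYP-D3(BJ)/def2-SVP in the gas phase. For the climb from the complex itself we write down a 31.8 kcal/mol barrier in free energy (harmonic, 1 M) above the complex of the two partners at ωB97M-V/def2-TZVP//B3LYP-D3(BJ)/def2-SVP in the gas phase. The blind forecast of 32.0 kcal/mol for the barrier in free energy (harmonic, 1 M) above the complex of the two partners at ωB97M-V/def2-TZVP//B3LYP-D3(BJ)/def2-SVP in the gas phase came out 0.2 kcal/mol too high, which counts as a hit.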